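The bonds to be made and broken are read off the labelled structures: `COC(=O)C[C:5]1([N+:7](=[O:6])[O-:9])CC[CH2:2]1>>COC(=O)C[C:5]1=[CH:2]CC1.[N:7](=[O:6])[OH:9]`. As drawn, from left to right, this step is a five-centre loss of nitrous acid from a nitroalkane. H2-O9 is the one new single bond, and H2-C2 and C5-N7 are the two that break. The five centres are H2, C2, C5, N7 and O9. The left side is a single molecule, `COC(=O)C[C:5]1([N+:7](=[O:6])[O-:9])CC[CH2:2]1`, a cyclobutane that carries a nitro group and a methyl ester arm on one ring carbon. That carbon is C5, which bears no hydrogen. The substituent sharing C5 with the nitro group is a methylene arm that ends in the methyl ester. C2 is a ring methylene bonded to C5, and H2 is one of its two hydrogens. In the nitro group, N7 bears the formal positive charge and O9 the formal negative charge. The right side holds two molecules. One of them, `COC(=O)C[C:5]1=[CH:2]CC1`, is a cyclobutene: C2-C5 rises to a double bond, and C2 has one hydrogen. The other, `[N:7](=[O:6])[OH:9]`, is nitrous acid, with the former H2 on O9 and with no formal charge on any atom.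

The level is B3LYP-D3(BJ)/def2-SVP in the gas phase, for geometries and harmonic frequencies too; in this class one molecule becomes two; both reaction energies are differences between the separate, relaxed molecules of the two sides, product side less reactant side; each species counts as an ideal gas at 1 atm, 298.15 K; what is called the entropy term is minus the temperature times the change of entropy: plus where entropy is lost, minus where it is gained. For this step the calculation gives a reaction energy of 32.6 kcal/mol in electronic energy and of 15.0 kcal/mol in free energy: its correction is -17.6 kcal/mol. The entropy term alone comes to -14.1 kcal/mol: two molecules move and turn freely where one did, and what was vibration is now free motion; beside the entropy term stands -3.5 kcal/mol of zero-point energy and thermal enthalpy. For the 8,900 computed steps of whatever class in which one molecule becomes two, the largest with 27 non-hydrogen atoms, the corrections have -15.2 kcal/mol as their median, and four in five of them lie from -17.1 kcal/mol to -13.4 kcal/mol; a step of an unknown class can go by the rule by the count of molecules: take 15.2 kcal/mol off its electronic reaction energy, with a margin of 1.9 kcal/mol. The margin is too narrow for some kinds of splitting, though, which take off about 18 kcal/mol. Counting this class alone, 94 steps give a median correction of -16.6 kcal/mol, four in five between -17.7 kcal/mol and -15.7 kcal/mol; this step lies inside that range. For a further step of the class: take 16.6 kcal/mol off its electronic reaction energy to obtain the one in free energy; margin 1.1 kcal/mol (how far that range reaches from its median: at least four in five of the counted steps stay within that margin); a margin here is on the correction alone, not on the reaction energy's own accuracy. The rule by the count of molecules, worked on this step, gives 17.4 kcal/mol where the calculation has 15.0 kcal/mol: 2.4 kcal/mol apart, outside that rule's margin of 1.9 kcal/mol. With the class's median instead, 32.6 kcal/mol less 16.6 kcal/mol makes 16.0 kcal/mol, 1.0 kcal/mol away from the computed 15.0 kcal/mol, inside the class's margin of 1.1 kcal/mol; of the two the class's rule lands nearer.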